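Which bonds change in the step `CC[N+:10](=[CH2:3])[CH-:7][C:8]1=[C:9]([CH3:2])CCC1>>CC[N:10]([CH3:3])/[CH:7]=[C:8]1/CCC[C:9]1=[CH2:2]`, and where does its barrier stand among the steps of its class?

The bond H2-C3 has to be made and the bond H2-C2 has to be broken. The step drawn here, read from left to right, is a [1,6] shift of hydrogen from a methyl group, cis to the dipole on the far carbon of the vinyl group, to the methylene end of a vinyl azomethine ylide, giving an N-methyl-1-aminodiene.

The reactant `[CH2:3]=[N+:10]([CH-:7][C:8]1=[C:9]([CH3:2])CCC1)CC` carries a formal positive charge on N10 and a formal negative charge on C7. N10 bears an ethyl group, is doubly bonded to the methylene carbon C3 and is singly bonded to C7, which holds one hydrogen. C7 is joined to C8, and C8 is doubly bonded to C9; these two carbons belong to a five-membered carbon ring. C9 bears the methyl carbon C2, which holds H2 and two further hydrogens.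

The product `[CH2:2]=[C:9]1CCC/[C:8]1=[CH:7]/[N:10]([CH3:3])CC` has no formal charges. The former H2 now stands on C3, which has become a methyl group on N10, and N10-C3 drops to a single bond. C8-C7 rises to a double bond, C2-C9 rises to a double bond that gives C9 an exocyclic methylene group, and C9-C8 drops to a single bond.

Barriers from the reactant at its lowest located minimum, in electronic energy, in the gas phase, on geometries optimised at B3LYP-D3(BJ)/def2-SVP. From B3LYP-D3(BJ)/def2-SVP to ωB97M-V/def2-TZVP this step's barrier goes from 5.9 kcal/mol to 8.2 kcal/mol: by +2.3 kcal/mol. The moves of 127 steps computed alike in its class have the median +2.3 kcal/mol; eight of ten moves range from +1.2 kcal/mol to +3.3 kcal/mol: this step lies inside that span. What carries over to a next step computed alike is the barrier at B3LYP-D3(BJ)/def2-SVP plus the class's median, with an allowance of 1.1 kcal/mol, as an estimate of the barrier at ωB97M-V/def2-TZVP: among the steps counted the allowance covered eight of ten or more. For this step the sum of 5.9 kcal/mol and the median is 8.2 kcal/mol; the barrier at ωB97M-V/def2-TZVP is 8.2 kcal/mol, 0.0 kcal/mol away, within the allowance; without the median the distance is 2.3 kcal/mol. This step is itself among the 127 steps counted.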